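The forecaster reasoned from the two cumulated carbons at first sight. I write the step down before going further: `CC[C:8](C)=[C:1]=O.CC[C:9](C)=[C:4]=O>>CC[C@@:8]1(C)[C:1](=O)[C@:9](C)(CC)[C:4]1=O`. The step drawn here, read from left to right, is a [2+2] cycloaddition of two ketenes to a cyclobutane-1,3-dione. Partner A is `CCC(C)=C=O`, which bears C1 and C8, and partner B is `CCC(C)=C=O`, which bears C4 and C9.

I read the drawing next. C1 is the central carbon of one molecule and carries the oxygen. C8 is its terminal carbon and carries a methyl and an ethyl group. C4 and C9 play the same parts in the other molecule. Two bonds form: C8-C4 and C1-C9. C8-C1 drops to a single bond, and C9-C4 drops to a single bond. The ring on the right has four carbon atoms, with its two carbonyl groups across from each other.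

Now the reasoning from the structures alone, which I keep apart from any number. The forecaster reasoned that the central carbon of each ketene would be the electrophilic end. It reasoned that the terminal carbon would be the nucleophilic end. The forecaster expected the two new bonds to form out of step. It expected C9 to attack C1, so that C1-C9 would be the shorter forming bond. C8-C4 should stay the longer one and close only as the structure collapsed. The forecaster reasoned that the alkyl groups on C8 and C9 would favour the reaction. It reasoned that the same groups would hinder the approach. The forecaster pictured a central transition state, with one bond largely made and the other only starting. The forecaster inferred a figure for the barrier and a figure for each of the two distances.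

I stop there and go to the calculation. First I need the convention for every energy that comes. Barriers are counted from the separated molecules; unless something else is named they are given in electronic energy, in the gas phase, at ωB97M-V/def2-TZVP//B3LYP-D3(BJ)/def2-SVP.

What does the climb cost, piece by piece? The 16.8 kcal/mol of electronic energy to distort partner A, the 36.9 kcal/mol of electronic energy to distort partner B and the electronic interaction energy of -39.4 kcal/mol between them add up to the barrier of 14.3 kcal/mol in electronic energy above the separated molecules at B3LYP-D3(BJ)/def2-SVP in the gas phase. I commit to one more figure for the height. The height I carry forward is a barrier of 18.4 kcal/mol in electronic energy above the separated molecules at ωB97M-V/def2-TZVP//B3LYP-D3(BJ)/def2-SVP in the gas phase. The blind forecast of 24.0 kcal/mol for the barrier in electronic energy above the separated molecules at ωB97M-V/def2-TZVP//B3LYP-D3(BJ)/def2-SVP in the gas phase was 5.6 kcal/mol too high.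

For the whole step, the calculation has a reaction energy in electronic energy between the separate, relaxed molecules of the two sides at ωB97M-V/def2-TZVP//B3LYP-D3(BJ)/def2-SVP in the gas phase that comes to -34.4 kcal/mol.

Now the geometry, one bond at a time. The structure in question has a single imaginary frequency of 138i cm-1. Of the stretching of the two forming bonds in the imaginary mode, C1-C9 makes up 76%. The optimised structure has a C8-C4 distance of 1.67 Å at the transition state. The forecast of 2.55 Å for C8-C4 was 0.88 Å too long. I take the other new bond on its own, and here the calculation has a C1-C9 distance of 2.68 Å. The forecast of 1.98 Å for C1-C9 was 0.70 Å too short. For scale I set beside these a C8-C4 distance of 1.55 Å at the product end of the path and a C1-C9 distance of 1.55 Å.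

Lengths are done, and I turn to electrons. The bond orders are of Wiberg's kind, in the IAO basis and the charges are IAO charges, at B3LYP-D3(BJ)/def2-SVP. I look at the exchange between the two molecules. Partner A has given up 0.42 e of charge at the transition state, and partner B has taken up 0.42 e of charge at the transition state. The new bonds come next, with a bond order of 0.71 for C8-C4 at the transition state and a bond order of 0.13 for C1-C9. The two cumulated bonds stand beside them, with a bond order of 1.18 for C8-C1 and a bond order of 1.45 for C9-C4.

How far has each new bond come? C8-C4 stands at 77% of its change in bond order, and C1-C9 stands at 14% of its change in bond order. On average the two forming bonds stand at 46% of their change in bond order. The blind forecast that the transition state would be central holds: this is a central transition state.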